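`C[c:4]1[n:3][n:6](-c2ccc(Cl)cc2)[c:9](=O)[o:5]1>>C[C:4]#[N+:3][N-:6]c1ccc(Cl)cc1.O=[C:9]=[O:5]`

`C[Si](C)(C)C[n:6]1[n:3][c:4](C)[o:5][c:9]1=O>>C[Si](C)(C)C[N-:6][N+:3]#[C:4]C.O=[C:9]=[O:5]`

The two reactions shown share their class: either one, taken from left to right as drawn, is a loss of carbon dioxide from a 1,3,4-oxadiazol-2(3H)-one to a nitrile imine.

Common to both members: the same five-membered ring on the left-hand side, and the same carbon dioxide on the right-hand side. Going round the ring: O5, then C4 with its methyl group, N3, N6 with the varied group, C9 with its carbonyl oxygen, and back to O5. The right-hand side holds two separate molecules. In both reactions C4-O5 breaks and N6-C9 breaks; those are the two bonds gone, and no pair of atoms is joined on the right that was unjoined on the left. C4-N3 is drawn as a triple bond on the right-hand side, and C9-O5 rises to a double bond. C9 and its two oxygens, O5 among them, make up the carbon dioxide. The other product is an open chain running from the methyl group through C4 and N3 to N6, with a formal plus charge on N3 and a formal minus charge on N6.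

The one changed group stands on N6. In the 4-chlorophenyl member, a ring carbon of the chlorinated phenyl ring is bonded to N6, with the chlorine at the opposite end of that ring. In the (trimethylsilyl)methyl member, a methylene carbon is bonded to N6, and the silicon is bonded to that methylene carbon. On both sides of each reaction the group is attached directly to N6, an atom whose bonds change: a ring atom on the left-hand side, the negatively charged chain end next to N3 on the right-hand side.

What is compared throughout is the electronic reaction energy in the gas phase; two reaction energies within 1.0 kcal/mol of each other are too close to call; otherwise the more negative one is named as the lower; right-hand side less left-hand side, taken between the separate, relaxed molecules of the two sides: that is either member's reaction energy; structures are not part of the comparison: reactants and products are those optimised at B3LYP-D3(BJ)/def2-SVP for both levels.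

The 4-chlorophenyl member has a reaction energy of 44.4 kcal/mol at B3LYP-D3(BJ)/def2-SVP, the (trimethylsilyl)methyl member one of 50.4 kcal/mol: the 4-chlorophenyl member is lower in reaction energy by 6.0 kcal/mol.

The 4-chlorophenyl member's reaction energy at ωB97M-V/def2-TZVP amounts to 48.9 kcal/mol, the (trimethylsilyl)methyl member's to 54.5 kcal/mol, so that the 4-chlorophenyl member lies 5.6 kcal/mol lower.

On paper, the (trimethylsilyl)methyl member's reaction forwards and the 4-chlorophenyl member's backwards add up to an exchange, whose energy is the (trimethylsilyl)methyl member's reaction energy less the 4-chlorophenyl member's.

Putting ωB97M-V/def2-TZVP in place of B3LYP-D3(BJ)/def2-SVP shifts the 4-chlorophenyl member's reaction energy by +4.5 kcal/mol and the (trimethylsilyl)methyl member's by +4.1 kcal/mol: the difference goes from +6.0 kcal/mol to +5.6 kcal/mol, a change of 0.4 kcal/mol.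

For 86 pairs from 41 reactions of the class, the median sizes are 4.2 kcal/mol for the shift of a reaction energy and 0.2 kcal/mol for the change of a difference; in eight pairs out of ten the change stays at 0.6 kcal/mol or less; a lower member is named at B3LYP-D3(BJ)/def2-SVP in 49 pairs; at ωB97M-V/def2-TZVP that member stays lower in 49, gives way in none, and the call is too close in none; that count includes this pair.

In the case of one more pair from this class, estimate the difference at ωB97M-V/def2-TZVP by the one at B3LYP-D3(BJ)/def2-SVP; eight times out of ten the two lie within 0.6 kcal/mol; the lower member stays the lower in 49 of 49 pairs that can be ranked; for a single reaction energy the median shift is 4.2 kcal/mol, two times the difference's 0.2 kcal/mol or more; the 0.6 kcal/mol reflects how the differences scatter, not how accurate either level is.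

This pair's own difference changes by 0.4 kcal/mol between the two settings, within the rule's 0.6 kcal/mol; the 4-chlorophenyl member stays the lower member, at B3LYP-D3(BJ)/def2-SVP and at ωB97M-V/def2-TZVP.

How often such an estimate holds was counted on some computed cases of the class; for further cases it may hold less often.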